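Question: for the step `C/[C:9](C[C:6](=O)[OH:2])=[N:4]/N>>C[C@@:9]1([N:4](N)[OH:2])C[C:6]1=O`, how does the barrier move when the level of theory changes while the geometries stay those of one optimisation?

Answer. The reactant `C/[C:9](C[C:6](=O)[OH:2])=[N:4]/N` carries two functional groups joined through one methylene carbon. On one side stands the carboxylic acid: C6 bears a carbonyl oxygen and the hydroxyl oxygen O2. On the other side stands the hydrazone: C9 bears a methyl group and is doubly bonded to N4, and N4 bears an amino group. In the product `C[C@@:9]1([N:4](N)[OH:2])C[C:6]1=O` the atom C9 is joined to C6, so a three-membered carbon ring closes through the methylene carbon, with C6 still a carbonyl carbon. The hydroxyl group has moved from carbon to nitrogen.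

In terms of bonds, C6-C9 forms and O2-N4 forms, while C6-O2 breaks. The bond C9-N4 drops to a single bond. The four reacting atoms C6, C9, N4 and O2 make up a ring of four atoms at the saddle point.

The saddle point and the minima on both sides of it were optimised at B3LYP-D3(BJ)/def2-SVP in the gas phase. Every other level enters as a single point on those geometries. Three things are open. How high is the climb at the geometry's own level? What do the other levels give for it? By how much does each of them shift it?

One convention comes ahead of the energies: unless something else is named, an energy here is an electronic energy at B3LYP-D3(BJ)/def2-SVP in the gas phase, and a barrier is counted from the minimum at the reactant end of the path.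

For the hydroxyl transfer with ring closure, the calculation gives a 104.3 kcal/mol barrier in electronic energy above the minimum at the reactant end of the path at B3LYP-D3(BJ)/def2-SVP in the gas phase. With the dispersion term left out, the calculation gives a 104.6 kcal/mol barrier in electronic energy above the minimum at the reactant end of the path at B3LYP/def2-SVP//B3LYP-D3(BJ)/def2-SVP in the gas phase. Next in the series, the calculation gives a 111.9 kcal/mol barrier in electronic energy above the minimum at the reactant end of the path at M06-2X/def2-TZVP//B3LYP-D3(BJ)/def2-SVP in the gas phase. The fourth level yields a 108.2 kcal/mol barrier in electronic energy above the minimum at the reactant end of the path at ωB97M-V/def2-TZVP//B3LYP-D3(BJ)/def2-SVP in the gas phase.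

The energy of the product end is a separate matter. At the geometry's own level the calculation gives a reaction energy in electronic energy between the minima at the two ends of the path at B3LYP-D3(BJ)/def2-SVP in the gas phase that comes to 83.8 kcal/mol. The second value found is a reaction energy in electronic energy between the minima at the two ends of the path at B3LYP/def2-SVP//B3LYP-D3(BJ)/def2-SVP in the gas phase that comes to 83.9 kcal/mol. The third value found is a reaction energy in electronic energy between the minima at the two ends of the path at M06-2X/def2-TZVP//B3LYP-D3(BJ)/def2-SVP in the gas phase that comes to 81.5 kcal/mol. The fourth is a reaction energy in electronic energy between the minima at the two ends of the path at ωB97M-V/def2-TZVP//B3LYP-D3(BJ)/def2-SVP in the gas phase that comes to 81.0 kcal/mol.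

Now the shifts, in the same order of levels. According to the calculation, at B3LYP-D3(BJ)/def2-SVP, in electronic energy, the D3(BJ) dispersion term moves the barrier, counted from the minimum at the reactant end of the path, by 0.3 kcal/mol, which counts as about the same. For the next level, set against B3LYP-D3(BJ)/def2-SVP, M06-2X/def2-TZVP//B3LYP-D3(BJ)/def2-SVP raises the barrier, counted from the minimum at the reactant end of the path, by 7.5 kcal/mol, both in electronic energy in the gas phase. For the remaining one, set against B3LYP-D3(BJ)/def2-SVP, ωB97M-V/def2-TZVP//B3LYP-D3(BJ)/def2-SVP raises the barrier, counted from the minimum at the reactant end of the path, by 3.9 kcal/mol, both in electronic energy in the gas phase.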